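Bonds to make and break, with the labels taken from `CCC[C:5]#[N+:8][CH-:2][C:4](C#N)=[CH2:7]>>CCC[C:5]1=[N:8][CH:2]=[C:4](C#N)[CH2:7]1`. The step drawn here, read from left to right, is a 1,5-electrocyclisation of a C-vinyl nitrile ylide. The left-hand molecule is an open chain carrying formal charges: plus on N8, minus on C2. N8 is triply bonded to C5 and singly bonded to C2. C5 carries a propyl chain. C2 carries one hydrogen and is joined to C4. C4 carries a cyano group and is double-bonded to C7, a methylene end with two hydrogens. The right-hand molecule is neutral, a five-membered ring of four carbons and one nitrogen. The one new bond is C5-C7, and it closes that ring between the two ends of the chain. No bond is gone. The rest of the change lies in how the existing bonds are drawn: C5-N8 is triple on the left and double on the right, C2-C4 rises to a double bond, and C4-C7 drops to a single bond. The ring runs N8, C2, C4, C7, C5 and back to N8. C5 has three neighbours on the right, the propyl chain, N8 and C7, where the left side gives it two. Reaction energies are differences between the reactant and the product, each at its lowest located minimum; the comparison is of electronic energies in the gas phase; the two levels differ in how the energy is computed, not in the structures: the geometries are those of B3LYP-D3(BJ)/def2-SVP. From B3LYP-D3(BJ)/def2-SVP to ωB97M-V/def2-TZVP this step's reaction energy goes from -43.1 kcal/mol to -52.2 kcal/mol: a shift of -9.1 kcal/mol. Over 145 counted steps of this class, shifts run from -9.8 kcal/mol to -7.4 kcal/mol in eight cases of ten, with a median of -8.9 kcal/mol; this step, one of those counted, lies inside that span. Given a further step of the class, the reaction energy at ωB97M-V/def2-TZVP is estimated as the one at B3LYP-D3(BJ)/def2-SVP less 8.9 kcal/mol, usually to within 1.5 kcal/mol, as far as that span reaches from the median; the margin tells how well the one level can stand in for the other in this class, not how accurate either is. For this step the rule yields -43.1 kcal/mol less 8.9 kcal/mol, that is -52.0 kcal/mol, where ωB97M-V/def2-TZVP gives -52.2 kcal/mol, 0.2 kcal/mol away, inside the margin; the rule aside, 9.1 kcal/mol separates the value at B3LYP-D3(BJ)/def2-SVP from the value at ωB97M-V/def2-TZVP.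

How often such an estimate holds was counted on some computed cases of the class; for further cases it may hold less often.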